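`CC[C@@:3]1(C=O)[CH2:9][C:2](=O)[O:8]1`

Start at C3: it carries an ethyl group and a formyl group, and its two other bonds run to the ring oxygen O8 and to the methylene carbon C9. Next to C9 stands C2, a carbonyl carbon, and C2 closes the ring through O8. So you are looking at a four-membered lactone, with C3, C9, C2 and O8 as its ring atoms. C9 carries two hydrogens and no other group, and C2 bears its carbonyl oxygen. Now write the step down: `CC[C@@:3]1(C=O)[CH2:9][C:2](=O)[O:8]1>>CC[C:3](C=O)=[CH2:9].O=[C:2]=[O:8]`. What leaves? Read the right-hand side: C2, O8 and the carbonyl oxygen depart as carbon dioxide, `O=[C:2]=[O:8]`, and what stays behind is `[CH2:9]=[C:3](C=O)CC`, an alkene with the ethyl and formyl groups on C3 and a terminal methylene at C9. Which bonds break? Walk around the ring and you meet four bonds: C9-C2 breaks and C3-O8 breaks. The other two stay in place and change their order: C9-C3 rises to a double bond, and O8-C2 rises to a double bond. Does any bond form between atoms that were apart? None does. What becomes of C2? It ends with two double bonds to oxygen, one to O8 and one to the carbonyl oxygen. And the formyl group? It stands on C3 on both sides of the arrow, drawn unchanged, and in the product it sits right beside the C9-C3 double bond. C3 is a stereocentre as drawn; in the alkene it has three neighbours and the stereocentre is gone. How high is the barrier for this step? That is a question for the calculation.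

Energies are electronic, at B3LYP-D3(BJ)/def2-SVP; the barrier is counted from the minimum at the reactant end of the path; each number in a solvent rests on single points at the gas-phase geometries and is set against the gas phase; 0.5 kcal/mol or less counts as about the same. The calculation gives this step a barrier of 34.0 kcal/mol in the gas phase. In acetonitrile the conductor-like model lowers the barrier by 2.6 kcal/mol and SMD lowers it by 2.8 kcal/mol. In toluene the conductor-like model lowers the barrier by 1.2 kcal/mol and SMD lowers it by 1.3 kcal/mol. Of the two solvents in the conductor-like model, acetonitrile gives the lower barrier, by 1.4 kcal/mol. By charge is meant the IAO charge. The labelled atoms are C3, which carries the ethyl and formyl groups, the methylene carbon C9, the carbonyl carbon C2 and the ring oxygen O8; at them C9-C2 and C3-O8 break, and C9-C3 and O8-C2 rise to double bonds. At the transition state the labelled atoms bear 0.24 e more charge, signs aside, than at the reactant end of the path. In every 100 of the 2,962 steps computed alike whose labelled atoms bear over 0.10 e more charge, signs aside, at the transition state, acetonitrile in the conductor-like model lowers the barrier in 71, raises it in 9 and leaves it about the same in 20: this step belongs to the 71 with the lower barrier; in SMD acetonitrile lowers this step's barrier.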